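Student: I have one saddle point and several levels of theory; how much does the barrier differ from level to level?

Tutor: Let us start with the bonds. In `C1CC[CH:2]=[N+:7]([O-:4])C1.COC(=O)C[C:3]#[CH:9]>>COC(=O)C[C:3]1=[CH:9][O:4][N:7]2CCCC[C@@H:2]21` the new bonds are C2-C3 and O4-C9. The C2-N7 double bond drops to a single bond, and the C3-C9 triple bond ends as a double bond. On the left stands a six-membered ring in which N7 carries a positive formal charge and O4, bound to N7, a negative one. Beside it is a terminal alkyne: C9 bears the hydrogen, and C3 bears a methylene group that leads to the ester group. On the right, C2, C3, C9, O4 and N7 make up a new five-membered ring, which shares the C2-N7 bond with the six-membered ring. As drawn, from left to right, this step is a 1,3-dipolar cycloaddition of a nitrone to an alkyne.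

At the saddle point the reacting atoms form a ring of five atoms. The saddle point and the minima on both sides were optimised at B3LYP-D3(BJ)/def2-SVP, and each other level below is a single point on those geometries. Two questions are open. How high is the barrier at the geometry's own level? And what does each other level give for that saddle point and those minima?

What follows is electronic energy at B3LYP-D3(BJ)/def2-SVP in the gas phase, with each barrier counted from the separated molecules, wherever nothing else is named. For the barrier the calculation gives a 3.7 kcal/mol barrier in electronic energy above the separated molecules at B3LYP-D3(BJ)/def2-SVP in the gas phase. Across the whole step there is a reaction energy that comes to -50.8 kcal/mol in electronic energy between the separate, relaxed molecules of the two sides at B3LYP-D3(BJ)/def2-SVP in the gas phase. That barrier is the reference for the shifts below.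

Next comes the level with the dispersion term left out, and it has a 12.5 kcal/mol barrier in electronic energy above the separated molecules at B3LYP/def2-SVP//B3LYP-D3(BJ)/def2-SVP in the gas phase. For the whole step we then find a reaction energy that comes to -42.3 kcal/mol in electronic energy between the separate, relaxed molecules of the two sides at B3LYP/def2-SVP//B3LYP-D3(BJ)/def2-SVP in the gas phase. At B3LYP-D3(BJ)/def2-SVP, in electronic energy, the D3(BJ) dispersion term lowers the barrier, counted from the separated molecules, by 8.8 kcal/mol.

Now keep the basis set of the geometry's own level and take another functional. On those geometries the calculation yields a 6.4 kcal/mol barrier in electronic energy above the separated molecules at ωB97X-D/def2-SVP//B3LYP-D3(BJ)/def2-SVP in the gas phase. Beside it stands a reaction energy that comes to -55.9 kcal/mol in electronic energy between the separate, relaxed molecules of the two sides at ωB97X-D/def2-SVP//B3LYP-D3(BJ)/def2-SVP in the gas phase. From B3LYP-D3(BJ)/def2-SVP to ωB97X-D/def2-SVP//B3LYP-D3(BJ)/def2-SVP the barrier, counted from the separated molecules, rises by 2.7 kcal/mol; both barriers are in electronic energy in the gas phase.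

Stay with that functional and take a different basis set. On the same geometries we find a 10.0 kcal/mol barrier in electronic energy above the separated molecules at ωB97X-D/6-311+G(d,p)//B3LYP-D3(BJ)/def2-SVP in the gas phase. For the whole step there is a reaction energy that comes to -49.1 kcal/mol in electronic energy between the separate, relaxed molecules of the two sides at ωB97X-D/6-311+G(d,p)//B3LYP-D3(BJ)/def2-SVP in the gas phase. From B3LYP-D3(BJ)/def2-SVP to ωB97X-D/6-311+G(d,p)//B3LYP-D3(BJ)/def2-SVP the barrier, counted from the separated molecules, rises by 6.3 kcal/mol; both barriers are in electronic energy in the gas phase.

Keep that basis set and take another functional again. Here the calculation arrives at a 9.0 kcal/mol barrier in electronic energy above the separated molecules at M06-2X/6-311+G(d,p)//B3LYP-D3(BJ)/def2-SVP in the gas phase. Next to that barrier we have a reaction energy that comes to -49.5 kcal/mol in electronic energy between the separate, relaxed molecules of the two sides at M06-2X/6-311+G(d,p)//B3LYP-D3(BJ)/def2-SVP in the gas phase. From B3LYP-D3(BJ)/def2-SVP to M06-2X/6-311+G(d,p)//B3LYP-D3(BJ)/def2-SVP the barrier, counted from the separated molecules, rises by 5.3 kcal/mol; both barriers are in electronic energy in the gas phase.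

One level remains, with another functional and another basis set. On those geometries it brings a 7.6 kcal/mol barrier in electronic energy above the separated molecules at PBE0-D3(BJ)/def2-TZVP//B3LYP-D3(BJ)/def2-SVP in the gas phase. Alongside comes a reaction energy that comes to -51.6 kcal/mol in electronic energy between the separate, relaxed molecules of the two sides at PBE0-D3(BJ)/def2-TZVP//B3LYP-D3(BJ)/def2-SVP in the gas phase. From B3LYP-D3(BJ)/def2-SVP to PBE0-D3(BJ)/def2-TZVP//B3LYP-D3(BJ)/def2-SVP the barrier, counted from the separated molecules, rises by 3.9 kcal/mol; both barriers are in electronic energy in the gas phase.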